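At the reactant end of the path, before any bond has started to change, there are two separate molecules, and the whole reaction is drawn as `Fc1c(F)c(F)c([C:7]#[N+:6][S-:3])c(F)c1F.CS[CH:9]=[CH2:8]>>CS[C@@H:9]1[C:7](c2c(F)c(F)c(F)c(F)c2F)=[N:6][S:3][CH2:8]1`. As drawn, from left to right, this step is a 1,3-dipolar cycloaddition of a nitrile sulfide to an alkene.

Take the left-hand molecule, `Fc1c(F)c(F)c([C:7]#[N+:6][S-:3])c(F)c1F`. Its reacting part is a chain of three atoms: C7 is triple-bonded to N6, N6 is singly bonded to S3, and the drawing puts a formal plus charge on N6 and a formal minus charge on S3. S3 stands at the end of the chain and carries no other group. N6 carries none either, having only C7 and S3 as neighbours. C7 carries the one substituent of this molecule, a benzene ring with five fluorines on it. Every ring carbon other than the one bonded to C7 has a fluorine, so two fluorines stand on the ring carbons directly next to that point of attachment.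

The other molecule, `CS[CH:9]=[CH2:8]`, is a two-carbon alkene with C9 double-bonded to C8. C9 bears a methylthio group through its sulfur, and one hydrogen. C8 is a plain methylene end with two hydrogens and no other group.

Now read across to the product, `CS[C@@H:9]1[C:7](c2c(F)c(F)c(F)c(F)c2F)=[N:6][S:3][CH2:8]1`. Two bonds form. C7-C9 forms between the carbon with the fluorinated ring and the alkene carbon with the methylthio group. S3-C8 forms between the end of the chain and the methylene end. C9-C8 drops to a single bond. C7-N6 is drawn triple on the left and double on the right. The nitrogen-sulfur link is drawn single on both sides, and the formal charges are gone from the drawing.

The product is a five-membered ring of one sulfur, one nitrogen and three carbons. In it the fluorinated ring is still on C7 and the methylthio group is still on C9, so these two groups stand on neighbouring ring atoms. C9 still has its one hydrogen and is drawn as a stereocentre of one given configuration. C8 still has its two hydrogens and is now bonded to S3. The path followed here runs from the pair of molecules over one saddle point down to that ring.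

At B3LYP-D3(BJ)/def2-SVP in the gas phase: electronic energies, counted from the complex of the two partners; a bond's progress is the share made of its change in Wiberg bond order between the path's two ends. The barrier comes to 14.7 kcal/mol, the reaction energy to -34.9 kcal/mol. At the saddle point C7-C9 measures 2.24 Å (bond order 0.28) and S3-C8 measures 2.66 Å (bond order 0.30). 30%: so far, on the mean, the two forming bonds have come at the saddle point; over 410 steps of the class, computed alike, the median is 27%, and the middle eight tenths run from 22% to 32%: this step lies inside that span. These steps split at their median reaction energy, -33.6 kcal/mol: the more downhill half has its saddle points at a median of 26%, the other half at 29%: in this class the bonds have come less far at the saddle points of the more downhill steps; this step is of the more downhill half. Three classes, computed alike and ordered by their median reaction energies, each with that median and, behind it, the median of how far the bonds have come at its saddle points: this step's class, 410 steps: -33.6 kcal/mol, 27%; a 4 pi electrocyclic ring closure of a pentadienyl cation, 43 steps: -19.5 kcal/mol, 29%; an ester pyrolysis (syn elimination of an acid from a carboxylic or carbonic ester), 54 steps: +9.6 kcal/mol, 53%. In this step's class the bonds have come within 5 points of the class's median in eight of ten or more of the steps: so much to allow for on a next step of the class; less far the more downhill that next step is. With the geometries unchanged, a better level, ωB97M-V/def2-TZVP, gives this step a reaction energy of -45.3 kcal/mol. At ωB97M-V/def2-TZVP the median reaction energy for this step's class would be about -44 kcal/mol in place of -33.6 kcal/mol.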